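The question: for the step `Cl[Si:3]Cl.c1ccc([SiH3:5])cc1>>Cl[SiH:3](Cl)[SiH2:5]c1ccccc1`, how high is the barrier, and what is the reaction energy, at each level of theory used on it? Si3-Si5 and Si3-H5 have to be made, and Si5-H5 has to be broken. In the reactant Si3 carries two chlorine atoms and nothing else; in the product it carries those two chlorine atoms, Si5 and H5. Si5 keeps its benzene ring and its two other hydrogen atoms throughout. The step drawn here, read from left to right, is an insertion of a silylene into the Si-H bond of a hydrosilane.

The saddle point and the minima on both sides were optimised at B3LYP-D3(BJ)/def2-SVP, and every other level below is a single point on those structures. Two things are open: how high does the saddle point stand above the complex, and how far apart do the minima lie at each level? The setting, unless another is named: electronic energy, B3LYP-D3(BJ)/def2-SVP, the gas phase, with a barrier measured from the complex of the two partners. The optimised saddle point carries a barrier of 24.6 kcal/mol at B3LYP-D3(BJ)/def2-SVP in the gas phase, in electronic energy, above the complex of the two partners. The step comes with a -26.0 kcal/mol reaction energy at B3LYP-D3(BJ)/def2-SVP in the gas phase, in electronic energy, between the minima at the two ends of the path.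

Two other basis sets come next, and then a change of functional. What does the first of these basis sets give? The single point carries a barrier of 23.3 kcal/mol at B3LYP-D3(BJ)/6-31G(d)//B3LYP-D3(BJ)/def2-SVP in the gas phase, in electronic energy, above the complex of the two partners. The step here comes with a -27.6 kcal/mol reaction energy at B3LYP-D3(BJ)/6-31G(d)//B3LYP-D3(BJ)/def2-SVP in the gas phase, in electronic energy, between the minima at the two ends of the path. From B3LYP-D3(BJ)/def2-SVP to B3LYP-D3(BJ)/6-31G(d)//B3LYP-D3(BJ)/def2-SVP the barrier, counted from the complex of the two partners, falls by 1.3 kcal/mol; both barriers are in electronic energy in the gas phase.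

And with B3LYP-D3(BJ)/def2-TZVP? This single point yields a barrier of 21.4 kcal/mol at B3LYP-D3(BJ)/def2-TZVP//B3LYP-D3(BJ)/def2-SVP in the gas phase, in electronic energy, above the complex of the two partners. Its companion at the two ends is a -27.0 kcal/mol reaction energy at B3LYP-D3(BJ)/def2-TZVP//B3LYP-D3(BJ)/def2-SVP in the gas phase, in electronic energy, between the minima at the two ends of the path. From B3LYP-D3(BJ)/def2-SVP to B3LYP-D3(BJ)/def2-TZVP//B3LYP-D3(BJ)/def2-SVP the barrier, counted from the complex of the two partners, falls by 3.2 kcal/mol; both barriers are in electronic energy in the gas phase.

The last level keeps the basis set of the optimisation and changes the functional. How high is the saddle point at PBE0-D3(BJ)/def2-SVP? The calculation has a barrier of 18.6 kcal/mol at PBE0-D3(BJ)/def2-SVP//B3LYP-D3(BJ)/def2-SVP in the gas phase, in electronic energy, above the complex of the two partners. The step then comes with a -31.3 kcal/mol reaction energy at PBE0-D3(BJ)/def2-SVP//B3LYP-D3(BJ)/def2-SVP in the gas phase, in electronic energy, between the minima at the two ends of the path. From B3LYP-D3(BJ)/def2-SVP to PBE0-D3(BJ)/def2-SVP//B3LYP-D3(BJ)/def2-SVP the barrier, counted from the complex of the two partners, falls by 6.0 kcal/mol; both barriers are in electronic energy in the gas phase.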